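We start where the forecaster started, with the ring in this drawing: `O=[c:5]1[o:3][n:7][c:8](-[c:1]2ccc(-c3cccc(F)c3)o2)[o:2]1>>O=[C:5]=[O:3].Fc1cccc(-c2cc[c:1]([N:7]=[C:8]=[O:2])o2)c1`. As drawn, from left to right, this step is a loss of carbon dioxide from a dioxazolone to an isocyanate (the Lossen type). Let us read the left side slowly, marker in hand. It holds a five-membered ring of two carbons, two oxygens and a nitrogen, and the ring carbon that bears the exocyclic oxygen is bonded to both ring oxygens. In labels, C5 is bonded to O3 and O2, N7 is bonded to O3 and C8, and C8 carries C1 of a furan ring. The other carbon beside the furan oxygen carries a fluorophenyl group, with the fluorine at the meta position. On the right, C5 and O3 leave as carbon dioxide, C1 now sits on N7 of the isocyanate, and O2 stays on C8. The drawing asks for one new bond, C1-N7, and three broken ones, C1-C8, N7-O3 and C5-O2.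

Now we follow the forecaster, with no numbers on the board. The forecaster pictured C1 swinging from C8 over to N7 as the ring expelled carbon dioxide. It pictured the migrating group as a bridge between C8 and N7 that would never become free. The forecaster reasoned that the cost would be paid up front, because the ring would have to distort and the weak nitrogen-oxygen bond would have to pull apart. It reasoned that the furan should be an excellent migrating group, better than a plain phenyl. The forecaster argued that the furan oxygen would donate through the ring into C1 as it slid. The distant fluorine was thought to be too weak to alter this. The forecaster expected a barrier somewhat below that of a simple aryl dioxazolone. It expected C1-C8 to be stretched and partly severed at the saddle point. It expected C5-O2 to be longer than C1-C8, on its way to releasing carbon dioxide. The forecaster concluded that the transition state would sit in the middle of the path, with bonds partly broken and the new bond only forming.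

We take up the calculation now, and the height of the climb is our opening question. Unless something else is named, an energy here is an electronic energy at ωB97M-V/def2-TZVP on geometries from B3LYP-D3(BJ)/def2-SVP in the gas phase and a barrier is counted from the reactant at its lowest located minimum. The calculation arrives at a barrier of 43.6 kcal/mol in electronic energy above the reactant at its lowest located minimum at ωB97M-V/def2-TZVP//B3LYP-D3(BJ)/def2-SVP in the gas phase. The blind forecast of 30.0 kcal/mol for the barrier in electronic energy above the reactant at its lowest located minimum at ωB97M-V/def2-TZVP//B3LYP-D3(BJ)/def2-SVP in the gas phase was 13.6 kcal/mol too low. The step as a whole comes to a -40.0 kcal/mol reaction energy in electronic energy between the separate, relaxed molecules of the two sides at ωB97M-V/def2-TZVP//B3LYP-D3(BJ)/def2-SVP in the gas phase.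

We go to the saddle point itself, which carries a single imaginary frequency of 452i cm-1. We begin with the bond to the furan: C1-C8 at 1.44 Å at the reactant end of the path, then C1-C8 at 1.49 Å at the transition state. The forecast of 1.85 Å for C1-C8 was 0.36 Å too long. Next comes the ring bond to O2: C5-O2 at 1.38 Å at the reactant end of the path, then C5-O2 at 1.98 Å at the transition state. The forecast of 1.95 Å for C5-O2 was 0.03 Å too short, which counts as a hit. The nitrogen-oxygen bond has N7-O3 at 1.41 Å at the reactant end of the path, then N7-O3 at 1.95 Å at the transition state. The new bond has C1-N7 at 2.08 Å, then C1-N7 at 1.36 Å at the product end of the path. In the motion across the saddle, N7-O3 makes up 43% of the stretching of the four forming and breaking bonds in the imaginary mode, and C5-O2 makes up 35% of the stretching of the four forming and breaking bonds in the imaginary mode. The remaining shares are these: C1-N7 makes up 22% of the stretching of the four forming and breaking bonds in the imaginary mode, and C1-C8 makes up 0% of the stretching of the four forming and breaking bonds in the imaginary mode.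

We add a second measure to the board: the bond orders are of Wiberg's kind, in the IAO basis and the charges are IAO charges, at B3LYP-D3(BJ)/def2-SVP. The bond order of C1-C8 at the transition state, 0.90, is larger than that of N7-O3, 0.35, and the bond order of N7-O3 at the transition state, 0.35, is larger than that of C5-O2, 0.29. On the oxygen that leaves with carbon dioxide we read a charge of -0.21 e on O3 at the reactant end of the path, then a charge of -0.32 e on O3 at the transition state. The oxygen that stays on C8 has a charge of -0.29 e on O2 at the reactant end of the path, then a charge of -0.44 e on O2 at the transition state. How far has each bond come? C1-C8 has covered 18% of the way to its product bond order, and C1-N7 has covered 18% of the way to its product bond order. For the two ring bonds, N7-O3 has covered 65% of the way to its product bond order, and C5-O2 has covered 71% of the way to its product bond order. On average the four forming and breaking bonds stand at 43% of their change in bond order, with a synchronicity of 0.61 at the transition state. The blind forecast that the transition state would be central holds: the transition state is central.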